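Question: which bonds change in this step, and what correction applies to its result?

As drawn, `C[N+:8]([CH-:5][C:6](C(F)F)=[CH2:7])=[CH2:2]>>C[N:8]1[CH:5]=[C:6](C(F)F)[CH2:7][CH2:2]1` has a methyl group on N8, next to the reacting carbon C2, and a difluoromethyl group on C6, next to the reacting carbon C7. The step drawn here, read from left to right, is a 1,5-electrocyclisation of a C-vinyl azomethine ylide. C2 and C7 are both methylene ends, with no substituent beyond their hydrogens; C2 is the end bonded doubly to N8, and C7 is the end bonded doubly to C6. The reactant is an open chain with a formal positive charge on N8 and a formal negative charge on C5. The product is a neutral five-membered ring holding one nitrogen. On the product side, C2-C7 is the one new bond, and it closes the ring. No bond is gone outright. N8-C2 drops to a single bond, C6-C7 drops to a single bond, and C5-C6 rises to a double bond.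

Both reaction energies are differences between the reactant and the product, each at its lowest located minimum, product side less reactant side; in this class one molecule becomes another; a single level serves throughout, B3LYP-D3(BJ)/def2-SVP in the gas phase, for geometries and harmonic frequencies too. This step's reaction energy: -39.9 kcal/mol in electronic energy, -37.9 kcal/mol with zero-point energy; the correction is +2.0 kcal/mol. The correction is a change in zero-point energy, the energy that every vibration keeps even at absolute zero: no molecule is gained or lost here, so the correction reflects stiffer or softer vibrations, not more or fewer of them. Across all classes, over 14,077 computed steps in which one molecule becomes another (none larger than 26 non-hydrogen atoms), 0.0 kcal/mol is the median correction, and from -0.9 kcal/mol to +1.8 kcal/mol lie four in five; so a step of no known class is estimated by its electronic reaction energy unchanged, with 1.8 kcal/mol as the margin. Set apart as this class, 124 counted steps show a median correction of +2.1 kcal/mol, with +1.8 kcal/mol to +2.5 kcal/mol for four in five; this step lies inside that range. With the class known, add 2.1 kcal/mol to a further step's electronic reaction energy to get the one with zero-point energy, with a margin of 0.4 kcal/mol, as far as that range reaches from the median; neither margin says how accurate a reaction energy is at this level: each measures the spread of the correction. This step by the coarser rule: -39.9 kcal/mol unchanged, against -37.9 kcal/mol from the calculation, a gap of 2.0 kcal/mol, outside that rule's margin of 1.8 kcal/mol. The class's rule, worked likewise: -39.9 kcal/mol plus 2.1 kcal/mol gives -37.8 kcal/mol, 0.1 kcal/mol from the computed -37.9 kcal/mol, inside the class's margin of 0.4 kcal/mol; on this step the class's rule is the closer of the two.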